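`O=C1CC[N+:9](=[CH2:6])[N-:3]1.c1cc([C:8]#[CH:1])ccn1>>O=C1CC[N:9]2[CH2:6][CH:1]=[C:8](c3ccncc3)[N:3]12`

`O=C1CC[N+:9](=[CH2:6])[N-:3]1.Fc1c(F)c(F)c([C:8]#[CH:1])c(F)c1F>>O=C1CC[N:9]2[CH2:6][CH:1]=[C:8](c3c(F)c(F)c(F)c(F)c3F)[N:3]12`

Read from left to right, both reactions drawn here are of one class: each is a 1,3-dipolar cycloaddition of an azomethine imine to an alkyne.

One group is all that differs between the two drawings: the aryl group on C8 of the alkyne, 4-pyridyl in the 4-pyridyl member and pentafluorophenyl in the pentafluorophenyl member. The rest of the drawing is common to both members. The azomethine imine is a five-membered ring of N9, N3, a carbonyl carbon and two methylene carbons. N9 and N3 are bonded to each other. N3 carries the formal negative charge and is attached to the carbonyl carbon; N9 carries the formal positive charge and a double bond out of the ring to the methylene end C6. The alkyne is terminal: C1 carries a hydrogen, C8 the aryl group. Two bonds form, C6-C1 and N3-C8, and none breaks. C6-N9 drops to a single bond, and C1-C8 drops to a double bond. The varied group sits directly on C8, one of the atoms that takes a new bond. The 4-pyridyl group is a six-membered ring with its nitrogen opposite the carbon bonded to C8. The pentafluorophenyl group is a six-membered carbon ring with fluorine on all five remaining positions. Each product is bicyclic: a new five-membered ring of N3, C8, C1, C6 and N9 shares N3 and N9 with the old ring. Both formal charges are gone, and the aryl group stays on C8, which keeps a double bond to C1.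

One set of geometries, from B3LYP-D3(BJ)/def2-SVP, serves both levels; every barrier below is an electronic energy in the gas phase; the zero of both barriers is the separated molecules; a gap is called only where it is larger than 1.0 kcal/mol.

At M06-2X/def2-TZVP one finds a barrier of 9.9 kcal/mol for the 4-pyridyl member and of 5.9 kcal/mol for the pentafluorophenyl member: the pentafluorophenyl member has the lower barrier, by 4.0 kcal/mol.

At ωB97M-V/def2-TZVP, the 4-pyridyl member has a barrier of 8.8 kcal/mol and the pentafluorophenyl member one of 4.8 kcal/mol; the gap is 4.0 kcal/mol, and the lower barrier is the pentafluorophenyl member's.

Going from M06-2X/def2-TZVP to ωB97M-V/def2-TZVP, the barrier of the 4-pyridyl member moves by -1.1 kcal/mol, that of the pentafluorophenyl member by -1.1 kcal/mol: taken as the pentafluorophenyl member's barrier less the 4-pyridyl member's, the gap is -4.0 kcal/mol before the change and after, the same to the tenth.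

With 158 pairs of 167 reactions of this class counted, the median size of a barrier's move is 1.0 kcal/mol, that of a gap's move 0.2 kcal/mol; 0.3 kcal/mol or less is the move of eight gaps in ten; the order that is called at M06-2X/def2-TZVP, in 119 pairs, stands at ωB97M-V/def2-TZVP in 119, is turned round in none and is too close to call in none; this pair is one of those counted.

Turning to a further pair of the class, the estimate of the gap at ωB97M-V/def2-TZVP is the gap at M06-2X/def2-TZVP, to within 0.3 kcal/mol in eight cases of ten; the barriers themselves move at least twice as far: 1.0 kcal/mol in the median against 0.2 kcal/mol; none of these numbers says how accurate either level is.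

Worked on this pair: a move of 0.0 kcal/mol, within the allowance of 0.3 kcal/mol; the order of the two holds, with the pentafluorophenyl member the lower at M06-2X/def2-TZVP as at ωB97M-V/def2-TZVP.

How often such an estimate holds was counted on some computed cases of the class; for further cases it may hold less often.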